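`FC(F)(F)[C:1]#[N+:7][O-:5].COC(=O)[C:9](Cl)=[CH2:4]`

A trifluoromethyl group sits on C1, and a chlorine atom and a methyl ester group both sit on C9, in the reaction as drawn: `FC(F)(F)[C:1]#[N+:7][O-:5].COC(=O)[C:9](Cl)=[CH2:4]>>COC(=O)[C@:9]1(Cl)[C:1](C(F)(F)F)=[N:7][O:5][CH2:4]1`.

As drawn, from left to right, this step is a 1,3-dipolar cycloaddition of a nitrile oxide to an alkene.

What is each molecule? The nitrile oxide `[O-:5][N+:7]#[C:1]C(F)(F)F` has C1 triply bonded to N7, with a positive formal charge on N7 and a negative one on O5. The alkene `[CH2:4]=[C:9](Cl)C(=O)OC` has its double bond between C9 and C4, and C4 is a methylene end.

Which new bonds appear? C1-C9 forms, joining the carbon with the trifluoromethyl group to the carbon with the chlorine atom and the ester group. O5-C4 forms, joining the oxygen to the methylene end.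

What becomes of the multiple bonds? C1-N7 drops to a double bond, and C9-C4 drops to a single bond.

What does the product contain? In `COC(=O)[C@@:9]1(Cl)[CH2:4][O:5][N:7]=[C:1]1C(F)(F)F`, C9, C1, N7, O5 and C4 make up a ring of five atoms, with no formal charge on N7 or O5. C9 is a stereocentre, drawn as one configuration.

A solvent model enters by single points alone, on the geometries optimised in the gas phase; every barrier here is an electronic energy at B3LYP-D3(BJ)/def2-SVP; barriers are heights above the separated molecules. This step has a barrier of 8.1 kcal/mol in the gas phase and one of 8.9 kcal/mol in a conductor-like polarizable continuum model of toluene; the shift with the change of medium is +0.8 kcal/mol. Taking the 1,540 counted steps of the class together, the same change of medium shifts the barrier by +0.9 kcal/mol in the median, and by +0.5 kcal/mol to +1.5 kcal/mol in eight of ten; this step, itself counted, lies within that span. As for a further step of this class, the barrier in the conductor-like model of toluene is estimated as the one in the gas phase plus 0.9 kcal/mol; the margin on that is 0.6 kcal/mol, the span's greatest distance from the median; the margin speaks of the shift alone and leaves open whether the continuum model is right; at 0.6 kcal/mol the margin is over half of the median's 0.9 kcal/mol: the rule says which way the barrier shifts rather than how far. Taking this step as the case, 8.1 kcal/mol plus 0.9 kcal/mol is 9.0 kcal/mol; the calculation in the conductor-like model of toluene gives 8.9 kcal/mol; the gap, 0.1 kcal/mol, lies inside the margin; with nothing added the gap would be 0.8 kcal/mol.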